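A: One bond has to be made in `CCC[C:8]#[N+:6][CH-:2]/[C:5](C(F)(F)F)=[N:9]/C>>CCC[c:8]1[n:6][cH:2][c:5](C(F)(F)F)[n:9]1C`, and that is C8-N9; no bond has to break.

A: The step drawn here, read from left to right, is a ring closure of a C-imidoyl nitrile ylide to an imidazole.

B: What else differs between the two drawings?

A: On the left, C8-N6 is drawn as a triple bond, C5-N9 as a double bond and C2-C5 as a single bond. On the right, all three lie in the ring. N6 carries a positive formal charge and C2 a negative one on the left, and the right side carries no formal charges. The propyl group stays on C8, the trifluoromethyl group on C5 and the methyl group on N9.

B: And the size of the ring?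

A: The imidazole as drawn has a five-membered ring.

B: Where do the structures for the energies come from?

A: The saddle point and the minima on both sides were optimised at B3LYP-D3(BJ)/def2-SVP in gas phase. Every other level is a single point on those geometries.

B: Then two things are open. How high is the barrier to making C8-N9, and how far does that number differ from one level to another?

A: Take the differences first, then the barriers themselves. For the energies, unless something else is named, an energy here is an electronic energy at B3LYP-D3(BJ)/def2-SVP in the gas phase and a barrier is counted from the reactant at its lowest located minimum.

B: Begin with one functional and a new basis set.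

A: From B3LYP-D3(BJ)/def2-SVP to B3LYP-D3(BJ)/def2-TZVP//B3LYP-D3(BJ)/def2-SVP the barrier, counted from the reactant at its lowest located minimum, moves by 0.3 kcal/mol: the two values count as about the same; both barriers are in electronic energy in the gas phase.

B: Now a new functional on the basis set of the geometry?

A: From B3LYP-D3(BJ)/def2-SVP to PBE0-D3(BJ)/def2-SVP//B3LYP-D3(BJ)/def2-SVP the barrier, counted from the reactant at its lowest located minimum, moves by 0.1 kcal/mol: the two values count as about the same; both barriers are in electronic energy in the gas phase.

B: And a level that changes functional and basis set at once?

A: From B3LYP-D3(BJ)/def2-SVP to ωB97M-V/def2-TZVP//B3LYP-D3(BJ)/def2-SVP the barrier, counted from the reactant at its lowest located minimum, falls by 1.6 kcal/mol; both barriers are in electronic energy in the gas phase.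

B: What about the remaining level?

A: From B3LYP-D3(BJ)/def2-SVP to ωB97X-D/def2-TZVP//B3LYP-D3(BJ)/def2-SVP the barrier, counted from the reactant at its lowest located minimum, moves by 0.8 kcal/mol: the two values count as about the same; both barriers are in electronic energy in the gas phase.

B: And the barriers themselves, in that order?

A: Level after level on the same structures (the saddle point and the minima on both sides, from B3LYP-D3(BJ)/def2-SVP), the barrier in electronic energy above the reactant at its lowest located minimum in the gas phase reads 2.2 kcal/mol at B3LYP-D3(BJ)/def2-SVP, 1.9 kcal/mol at B3LYP-D3(BJ)/def2-TZVP, 2.1 kcal/mol at PBE0-D3(BJ)/def2-SVP, 0.6 kcal/mol at ωB97M-V/def2-TZVP and 1.4 kcal/mol at ωB97X-D/def2-TZVP.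

B: What about the reaction energies, starting from the geometry's own level and taking the others in the same order?

A: Closing the ring carries a -61.6 kcal/mol reaction energy at B3LYP-D3(BJ)/def2-SVP in the gas phase, in electronic energy, between the reactant and the product, each at its lowest located minimum. Next comes a -59.6 kcal/mol reaction energy at B3LYP-D3(BJ)/def2-TZVP//B3LYP-D3(BJ)/def2-SVP in the gas phase, in electronic energy, between the reactant and the product, each at its lowest located minimum. After that stands a -68.8 kcal/mol reaction energy at PBE0-D3(BJ)/def2-SVP//B3LYP-D3(BJ)/def2-SVP in the gas phase, in electronic energy, between the reactant and the product, each at its lowest located minimum. Then comes a -69.8 kcal/mol reaction energy at ωB97M-V/def2-TZVP//B3LYP-D3(BJ)/def2-SVP in the gas phase, in electronic energy, between the reactant and the product, each at its lowest located minimum. The series closes with a -68.8 kcal/mol reaction energy at ωB97X-D/def2-TZVP//B3LYP-D3(BJ)/def2-SVP in the gas phase, in electronic energy, between the reactant and the product, each at its lowest located minimum.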